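Two bonds have to change in `C[C:6]#[N+:2][C-:1](C1OCCO1)[CH:3]=[C:7](C)[CH3:5]>>C/[CH:6]=[N:2]/[C:1](C1OCCO1)=[CH:3]\[C:7](C)=[CH2:5]`: H5-C6 forms and H5-C5 breaks. As drawn, from left to right, this step is a [1,6] shift of hydrogen from a methyl group, cis to the dipole on the far carbon of the vinyl group, to the nitrile carbon of a C-vinyl nitrile ylide, giving a 2-azatriene. Read along the backbone of the reactant, the atoms run C6, N2, C1, C3, C7, C5, with H5 on C5 at one end and C6 bare of hydrogen at the other. N2 bears the plus charge and C1 the minus charge. C6 is triple-bonded to N2 and carries a methyl group. C1 carries the vinyl carbon C3 and a five-membered cyclic acetal, attached through the carbon between the two ring oxygens. C3 bears one hydrogen and is double-bonded to C7. C7 carries two methyl groups, and C5 is the carbon of the one that gives up H5. In the product the formal charges are gone. C6 now bears the former H5 and is double-bonded to N2. C3-C1 rises to a double bond, C7-C3 drops to a single bond, and C5-C7 rises to a double bond, with C5 now a methylene end. The two barriers told here count from the reactant at its lowest located minimum; in this class one molecule passes through the saddle point; all at B3LYP-D3(BJ)/def2-SVP in the gas phase, the geometries and harmonic frequencies too. To the electronic barrier is added the change in zero-point energy, the energy that a molecule's vibrations keep even at absolute zero. For this step the calculation gives 13.6 kcal/mol in electronic energy and 11.0 kcal/mol with zero-point energy: its correction is -2.6 kcal/mol. The median of the corrections over 166 counted steps of this class is -2.2 kcal/mol; between -2.5 kcal/mol and -2.0 kcal/mol lie four of five; the step told here lies under that range. Take 2.2 kcal/mol off a further step's electronic barrier to estimate its barrier with zero-point energy; of the class's counted steps at least four in five lay within the margin, 0.3 kcal/mol. Applied here the rule yields 11.4 kcal/mol, the calculation 11.0 kcal/mol; that leaves 0.4 kcal/mol, which is outside the margin.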